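How much does it cost to stitch two separate molecules into one new five-membered ring? Start, as always, with the drawing on the board: `C1CC[CH:6]=[N+:1]([O-:9])C1.C1COC([C:4]#[N:3])O1>>C1CC[C@H:6]2[N:1](C1)[O:9][C:4](C1OCCO1)=[N:3]2`. The step drawn here, read from left to right, is a 1,3-dipolar cycloaddition of a nitrone to a cyano group. Partner A is `[O-:9][N+:1]1=[CH:6]CCCC1`, which bears N1, C6 and O9, and partner B is `[N:3]#[C:4]C1OCCO1`, which bears N3 and C4.

What do you read off the structures? Two bonds form, C6-N3 and O9-C4, so a ring closes through N1, C6, N3, C4 and O9. In the same step, C6-N1 drops to a single bond and N3-C4 drops to a double bond. Now look at the neighbours of the reacting atoms. C6 carries one hydrogen and sits in the six-membered ring of partner A, next to N1. C4 is bonded to the ring carbon that lies between the two oxygens of partner B.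

That leaves you with some open questions. Does the path stop at an intermediate on the way? How far has each bond come at the top? The path runs in one stage. So what does the saddle point look like? The optimised structure has lengths of 2.13 Å for C6-N3 and 1.81 Å for O9-C4 at the transition state. Compare C6-N3 measuring 1.48 Å at the product end of the path and O9-C4 measuring 1.36 Å.

Lengths are only one measure, so turn to electrons. First, a convention: by bond order is meant the Wiberg bond order in the IAO basis, by charge the IAO charge, at B3LYP-D3(BJ)/def2-SVP. How far have the new bonds travelled? C6-N3 has covered 34% of the way to its product bond order at the transition state, and O9-C4 has covered 44% of the way to its product bond order. And what about the old bonds of the reacting atoms? At this point you find C6-N1 with a bond order of 1.40, N3-C4 with a bond order of 2.41 and O9-N1 with a bond order of 1.11. Where between the two ends does that put you? On average the two forming bonds stand at 39% of their change in bond order, and the transition state is early.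

Which way do the electrons go? Partner A has given up 0.15 e of charge at the transition state, and partner B has taken up 0.15 e of charge at the transition state. What about the frontier orbitals of the two partners? The gap from the HOMO of partner A to the LUMO of partner B at B3LYP-D3(BJ)/def2-SVP, 5.8 eV, is smaller than the gap from the HOMO of partner B to the LUMO of partner A at B3LYP-D3(BJ)/def2-SVP, 7.7 eV.

Now we come to the price, and you need the ground rules for it. Unless something else is named, barriers are counted from the separated molecules and given in enthalpy, in the gas phase, at ωB97M-V/def2-TZVP//B3LYP-D3(BJ)/def2-SVP. What does it cost to bend each partner into shape? The electronic distortion energy of partner B at B3LYP-D3(BJ)/def2-SVP in the gas phase, 9.2 kcal/mol, is smaller than that of partner A, 17.3 kcal/mol. What do the bent partners get back from each other? The calculation finds an electronic interaction energy of -25.7 kcal/mol between the two distorted partners at the transition state at B3LYP-D3(BJ)/def2-SVP in the gas phase.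

So how high is the climb from the separated molecules? You arrive at a 5.0 kcal/mol barrier in enthalpy above the separated molecules at ωB97M-V/def2-TZVP//B3LYP-D3(BJ)/def2-SVP in the gas phase. And where does the step end, once the ring has closed? Its balance is a reaction energy of -28.8 kcal/mol in enthalpy between the separate, relaxed molecules of the two sides at ωB97M-V/def2-TZVP//B3LYP-D3(BJ)/def2-SVP in the gas phase.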